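`O=C(C(F)(F)F)/[CH:3]=[CH:4]/[CH:8]=[CH:2]\[CH:5]=[CH2:9]`

A trifluoroacetyl group sits on C3, one end of the open six-carbon chain in `O=C(C(F)(F)F)/[CH:3]=[CH:4]/[CH:8]=[CH:2]\[CH:5]=[CH2:9]>>O=C(C(F)(F)F)[C@H:3]1[CH2:9][CH:5]=[CH:2][CH:8]=[CH:4]1`, and the other end, C9, is an unsubstituted methylene carbon. As drawn, from left to right, this step is a 6 pi electrocyclic ring closure. The reactant is an open-chain triene ketone: reading along the chain from the carbonyl carbon, the atoms run C3, C4, C8, C2, C5, C9. Double bonds stand between C3 and C4, between C8 and C2, and between C5 and C9, and single bonds link C4 to C8 and C2 to C5. Each of C3, C4, C8, C2 and C5 carries one hydrogen, and C9 carries two. The drawing fixes the geometry of two of the double bonds: across C3 and C4 the acyl group and C8 stand trans, and across C8 and C2 the atoms C4 and C5 stand cis. The acyl group is the one substituent on the chain. Its oxygen atom and its three fluorine atoms lie outside the reacting carbons, and no bond to any of them changes. Between the two structures the chain ends C3 and C9 become bonded: C9-C3 forms. Every other change is one of bond order along the chain. C9-C5 drops to a single bond, C2-C8 drops to a single bond, and C4-C3 drops to a single bond. C5-C2 rises to a double bond, and C8-C4 rises to a double bond. The product is a six-membered carbocycle with its two double bonds between C5 and C2 and between C8 and C4; C9 is a ring methylene, and C3 is a ring carbon bearing hydrogen and the trifluoroacetyl group, drawn with a defined configuration. In this class one molecule passes through the saddle point; level, geometries and harmonic frequencies: B3LYP-D3(BJ)/def2-SVP; an ideal gas, 298.15 K, 1 atm; barriers count from the reactant at its lowest located minimum. From electronic to Gibbs free energy a barrier adds three changes: zero-point energy, thermal enthalpy, and entropy times minus the temperature. 27.5 kcal/mol in electronic energy, 28.4 kcal/mol in free energy: a correction of +0.9 kcal/mol. The entropy term alone comes to +1.8 kcal/mol: a single molecule keeps its translation and nearly all its rotation on the way to the saddle point. 173 reactions counted for the class: a median correction of +0.8 kcal/mol, four in five between 0.0 kcal/mol and +1.3 kcal/mol; here it lies inside that range. Among these reactions a correction of +0.8 kcal/mol brought the electronic barrier to the one in free energy, within a margin of 0.8 kcal/mol, in at least four cases in five. Here: 27.5 kcal/mol plus 0.8 kcal/mol makes 28.3 kcal/mol, against 28.4 kcal/mol computed: 0.1 kcal/mol apart, inside the margin.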